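Bonds to make and break in `C[BH-:1](C)[N+:7](c1cccc(F)c1)=[CH2:6]>>C[B:1](C)[N:7](c1cccc(F)c1)[CH3:6]`: H1-C6 forms, B1-H1 breaks. As drawn, from left to right, this step is a hydride shift from boron to carbon in the Lewis adduct of a borane and an imine. The step starts from the Lewis adduct of the borane and the imine, and the B-N bond stays; the saddle point and the path are computed here for that adduct alone, in the gas phase.

Notes to self on the reactant, `[CH2:6]=[N+:7]([BH-:1](C)C)c1cccc(F)c1`: it is one neutral molecule, with a formal minus on B1 and a formal plus on N7. B1 is four-coordinate and bears two methyl groups, H1 and N7. H1 is the one hydrogen on boron. N7 carries three substituents: B1, the phenyl ring, and C6 through a double bond. C6 is a methylene end with two hydrogens of its own. The phenyl ring has one fluorine, meta to the ring carbon attached to N7. B1 and C6 are both bonded to N7, so H1 passes between two neighbours of the same nitrogen. In the product, `C[B:1](C)[N:7]([CH3:6])c1cccc(F)c1`, C6 bears the former H1 as its third hydrogen and is a methyl group on N7, and C6-N7 drops to a single bond. B1 is three-coordinate, with two methyl groups and N7, and the formal charges are gone.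

Counted from the reactant at its lowest located minimum: electronic energies, gas phase, geometries from B3LYP-D3(BJ)/def2-SVP throughout. At B3LYP-D3(BJ)/def2-SVP this step's barrier is 24.5 kcal/mol, at ωB97M-V/def2-TZVP 24.8 kcal/mol: a move by +0.3 kcal/mol. Computed alike, 108 steps of its class show a median move of -0.6 kcal/mol; between -1.8 kcal/mol and +0.3 kcal/mol fall eight of ten moves: this step lies at the upper edge of that span. The class's median move, -0.6 kcal/mol, is smaller than the allowance, so it is the allowance that counts; what carries over to a next step computed alike is the barrier at B3LYP-D3(BJ)/def2-SVP plus the class's median, with an allowance of 1.2 kcal/mol, as an estimate of the barrier at ωB97M-V/def2-TZVP: eight of ten or more of the steps counted came within the allowance. The bare distance between this step's two barriers is 0.3 kcal/mol; the sum comes to 23.9 kcal/mol with the median, 0.9 kcal/mol away: within the allowance; for this one step adding the median widens the miss. This step is itself among the 108 steps counted.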